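I look at the drawing before anything else. The methoxycarbonyl diene is `COC(=O)[C:6]1=[CH:2]C[CH:5]=[CH:7]1`, and the methyl diene is `C[C:6]1=[CH:2]C[CH:5]=[CH:7]1`. Each ring has five atoms. Its two double bonds end at C2 and C5, and the inner carbons are C6 and C7. The varied group sits on C6. The partner is `C[CH:9]=[O:3]`, with a methyl group on C9. I write out the whole step for the methoxycarbonyl case: `COC(=O)[C:6]1=[CH:2]C[CH:5]=[CH:7]1.C[CH:9]=[O:3]>>COC(=O)[C:6]1=[CH:7][C@@H:5]2C[C@H:2]1[C@H:9](C)[O:3]2`. The methyl case swaps that one group and changes nothing else.

Two bonds form, C2-C9 and C5-O3. C6 gets no new bond. It sits right next to C2, which does. I place the change there, one atom away from a forming bond. C2-C6, C5-C7 and C9-O3 drop to single bonds, and C6-C7 rises to a double bond. Both members take the endo path, through a ring of six reacting atoms.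

The forecaster reasoned that the carbonyl partner would draw electrons out of the diene. It expected positive character to gather on C6 as C2-C9 formed. The methyl group should feed electron density into the diene and steady that charge. The ester group would do the reverse on both counts. The forecaster concluded that the methyl member would have the lower barrier, and it guessed a size for the gap.

Barriers are counted from the separated molecules; unless something else is named they are given in electronic energy, in the gas phase, at ωB97M-V/def2-TZVP//B3LYP-D3(BJ)/def2-SVP. The blind forecast that the methyl member would have the lower barrier holds: the barrier in electronic energy above the separated molecules at ωB97M-V/def2-TZVP//B3LYP-D3(BJ)/def2-SVP in the gas phase for the methoxycarbonyl member, 21.6 kcal/mol, is higher than that for the methyl member, 20.4 kcal/mol. On the size of the gap, the blind forecast of 3.5 kcal/mol for the gap by which the methyl member would lie below the other, both barriers taken in electronic energy above the separated molecules at ωB97M-V/def2-TZVP//B3LYP-D3(BJ)/def2-SVP in the gas phase, came out 2.3 kcal/mol too large. For the change on C6, I note that the barrier in electronic energy above the separated molecules at ωB97M-V/def2-TZVP//B3LYP-D3(BJ)/def2-SVP in the gas phase of the methoxycarbonyl member lies 1.2 kcal/mol above that of the methyl member.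

Now I go to the transition states, one bond at a time. C2-C9 ends on the neighbour of C6. I ask about that bond, then C5-O3. The bond orders are of Wiberg's kind, in the IAO basis, at B3LYP-D3(BJ)/def2-SVP. At the transition state of the methyl member, C2-C9 is further along than C5-O3. Setting the two members side by side, the two members are about the same in the mean share of their change in bond order that the two forming bonds have made, the share of its change in bond order that C2-C9 has made, the share of its change in bond order that C5-O3 has made and the synchronicity, all at the transition state. And the position along the path? The transition state is central in both members.

Where does the step end? The reaction energy in electronic energy between the separate, relaxed molecules of the two sides at ωB97M-V/def2-TZVP//B3LYP-D3(BJ)/def2-SVP in the gas phase for the methyl member, -11.9 kcal/mol, and that for the methoxycarbonyl member, -11.9 kcal/mol, are about the same.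

One thing remains: the barriers at the level of the geometries. The barrier in electronic energy above the separated molecules at B3LYP-D3(BJ)/def2-SVP in the gas phase for the methyl member, 16.9 kcal/mol, and that for the methoxycarbonyl member, 17.5 kcal/mol, are about the same.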